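`C=C[C:5]#[N+:8][O-:9].CO/[CH:6]=[CH:7]/[N+](=O)[O-]`

Two bonds have to be made in this case, C5-C6 and O9-C7, and no bond is broken outright. The partners are `C=C[C:5]#[N+:8][O-:9]` and `CO/[CH:6]=[CH:7]/[N+](=O)[O-]`, and the product is `C=C[C:5]1=[N:8][O:9][C@H:7]([N+](=O)[O-])[C@H:6]1OC`. In the three-atom unit of the vinyl-substituted partner, C5 is drawn with a triple bond to N8, and N8 carries the terminal oxygen O9; the formal charges are positive on N8 and negative on O9. In the alkene, C6 bears the methoxy group and C7 bears the nitro group. As the ring closes, C5-N8 drops to a double bond and C6-C7 drops to a single bond. The product ring holds five atoms: C5, N8, O9, C7 and C6. The methoxy-bearing carbon ends up next to C5, and the nitro-bearing carbon ends up bonded to the ring oxygen.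

The drawn structures fix which atoms become joined. They leave open three matters that only the computed path can address. Where along the path does the transition state lie? How high is the barrier? And do the carbon-carbon bond and the carbon-oxygen bond change at one pace, or one after the other?

Two conventions are needed to follow the path. For all that is said on how far a bond has come, bond orders are Wiberg bond orders in the IAO basis. For the energies, the level is B3LYP-D3(BJ)/def2-SVP in the gas phase and the energies are given in electronic energy, unless something else is named; a barrier is counted from the complex of the two partners.

The path is followed here from the reactant end. On the ascent, the quantities to inspect are the two separations across the closing ring and the bond order that each contact has acquired. In the calculation, 26% into the stretch of the path in which the bonds change, the electronic energy at B3LYP-D3(BJ)/def2-SVP in the gas phase stands at 18.4 kcal/mol above the complex of the two partners; C5-C6 is 2.17 Å long (bond order 0.25), O9-C7 is 2.35 Å long (0.15).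

The location of the saddle point comes next, stated on the same scale of progress: the transition state lies at 35% of the stretch of the path in which the bonds change. The five reacting atoms form a ring there. The optimised structures yield a barrier in electronic energy above the complex of the two partners at B3LYP-D3(BJ)/def2-SVP in the gas phase that comes to 19.8 kcal/mol. A single-point evaluation on the same geometries returns a barrier in electronic energy above the complex of the two partners at ωB97M-V/def2-TZVP//B3LYP-D3(BJ)/def2-SVP in the gas phase that comes to 22.9 kcal/mol. What these two values show is the height of the saddle point above the complex of the partners; they carry no information on rates or on competing orientations of the two partners, which were not part of this calculation.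

Beyond the saddle point, the matter of interest is the state of each of the two contacts once the energy has passed the level of the complex again. The same two lengths and bond orders are to be read on the product side, where 77% into the stretch of the path in which the bonds change, the electronic energy at B3LYP-D3(BJ)/def2-SVP in the gas phase stands at 2.5 kcal/mol below the complex of the two partners; C5-C6 is 1.59 Å long (bond order 0.89), O9-C7 is 1.84 Å long (0.69).

There remains the question of sequence between the two ring-closing bonds, which the analysis of the whole path settles directly: along the path C5-C6 changes before O9-C7.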